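`CNC(=O)[C@@H:4]([O:2][CH:7]=[CH2:1])[CH:5]=[CH2:6]>>CNC(=O)/[CH:4]=[CH:5]/[CH2:6][CH2:1][CH:7]=[O:2]`

`c1cc([C@@H:4]([O:2][CH:7]=[CH2:1])[CH:5]=[CH2:6])ccn1>>c1cc(/[CH:4]=[CH:5]/[CH2:6][CH2:1][CH:7]=[O:2])ccn1`

The two reactions shown share their class: either one, taken from left to right as drawn, is a Claisen-type [3,3]-sigmatropic rearrangement of an allyl vinyl or allyl aryl ether, sulfide or amine.

The methylcarbamoyl member and the 4-pyridyl member have the same six reacting atoms, in the chain C1, C7, O2, C4, C5, C6. On the left-hand side of each stands an ether: O2 joins a vinyl unit, C7 double-bonded to C1, to the stereocentre C4, and C4 also carries a second vinyl unit, C5 double-bonded to C6. On the right-hand side of each stands an open-chain unsaturated aldehyde, with O2 as the carbonyl oxygen on C7 and a double bond between C4 and C5, drawn trans. The new bond C1-C6 forms between the two vinyl ends. O2-C4 breaks. C7-O2 rises to a double bond, and C4-C5 rises to a double bond. C1-C7 drops to a single bond, and C5-C6 drops to a single bond. The one group that is changed stands on C4: in the methylcarbamoyl member a methylcarbamoyl group, bonded through its carbonyl carbon, and in the 4-pyridyl member a 4-pyridyl group, bonded through the ring carbon opposite the ring nitrogen. On the left-hand side that group sits on one end of the breaking bond O2-C4, and on the right-hand side on one end of the double bond C4-C5. From the new bond C1-C6 it is further off, with C5 between C4 and C6.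

What is compared throughout is the electronic reaction energy at B3LYP-D3(BJ)/def2-SVP; reactants and products keep their gas-phase structures, and the solvent model is applied to these in a single-point calculation; which member has the lower, that is the more negative, reaction energy is said only for differences above 1.0 kcal/mol; a reaction energy is, for both members, the difference between the reactant and the product, each at its lowest located minimum, left-hand side subtracted from right-hand side. The methylcarbamoyl member has a reaction energy of -18.7 kcal/mol in the gas phase, the 4-pyridyl member one of -21.1 kcal/mol, so that the 4-pyridyl member lies 2.4 kcal/mol lower. The methylcarbamoyl member's reaction energy in a conductor-like polarizable continuum model of toluene amounts to -20.4 kcal/mol, the 4-pyridyl member's to -22.4 kcal/mol; the 4-pyridyl member's reaction energy is the lower of the two, by 2.0 kcal/mol. On paper, the 4-pyridyl member's reaction forwards and the methylcarbamoyl member's backwards add up to an exchange, whose energy is the 4-pyridyl member's reaction energy less the methylcarbamoyl member's. The step from the gas phase to the conductor-like model of toluene changes the reaction energy of the methylcarbamoyl member by -1.7 kcal/mol and that of the 4-pyridyl member by -1.3 kcal/mol; with its sign, the difference is -2.4 kcal/mol before and -2.0 kcal/mol after the change, 0.4 kcal/mol apart. For 1,477 pairs from 1,515 reactions of the class, one reaction energy shifts by 0.6 kcal/mol and a pair's difference by 0.3 kcal/mol (median sizes); in eight pairs out of ten the difference changes by 0.6 kcal/mol at most; ranking is possible in the gas phase for 1,083 pairs: in the conductor-like model of toluene the ranking comes out the same in 1,015, opposite in none, too close to call in 68; this pair is part of that count. If the pair is a new one of this class, the difference in the conductor-like model of toluene can be put equal to the one in the gas phase, a rule that is off by 0.6 kcal/mol or less eight times out of ten; in 1,015 of the 1,083 ranked pairs the lower member stays the same; single reaction energies are shifted at least twice as much, 0.6 kcal/mol against 0.3 kcal/mol in the median; the counts compare one setting with the other and give no verdict on the continuum model. Held against that rule, this pair's difference changes by 0.4 kcal/mol, within the rule's 0.6 kcal/mol; in the gas phase as in the conductor-like model of toluene, the lower reaction energy belongs to the 4-pyridyl member.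

How often such an estimate holds was counted on some computed cases of the class; for further cases it may hold less often.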